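The question: which bonds change in the step `C[C@@H]([CH:7]=[O:6])[C:9](=O)[NH2:3]>>C[C@H]1[C@H:7]([NH2:3])[O:6][C:9]1=O`, and what correction does its barrier carry among steps of its class?

The reactant `C[C@@H]([CH:7]=[O:6])[C:9]([NH2:3])=O` has a central carbon bearing a methyl group, a hydrogen, an aldehyde group and a primary amide group. The aldehyde group supplies C7 and O6. The amide group supplies C9, its carbonyl oxygen and N3, which carries two hydrogens as drawn. C7 and C9 are both bonded to the central carbon. Sorted by what happens to the bonds, this step stands with steps that start from one molecule, from two public data sets, recomputed at one level, in which likewise a carbon-nitrogen bond forms, a carbon-oxygen bond forms, a carbon-nitrogen bond breaks and a carbon-oxygen double bond becomes a single bond. For the class it counts which bonds change and which of them share an atom, nothing else in the molecule; no member has more than 9 non-hydrogen atoms.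

C7-N3 forms, joining the amide nitrogen to the former aldehyde carbon. O6-C9 forms, joining the former aldehyde oxygen to the former amide carbon. C9-N3 breaks, and C7-O6 drops to a single bond. At the saddle point the reacting atoms C7, N3, C9 and O6 form a ring of four atoms. The product `C[C@@H]1[C:9](=O)[O:6][C@H:7]1[NH2:3]` holds a new ring of four atoms: C7, O6, C9 and the carbon with the methyl group. In it C7 is a stereocentre bearing the amino group and a hydrogen, and C9, with its carbonyl oxygen and O6, is an ester carbon.

The two barriers told here count from the minimum at the reactant end of the path; in this class one molecule passes through the saddle point; all at B3LYP-D3(BJ)/def2-SVP in the gas phase, the geometries and harmonic frequencies too. The zero-point energy is the vibrational energy left at absolute zero; the saddle point's share less the starting point's is added to the electronic barrier. The electronic barrier of this step, 67.7 kcal/mol, becomes 67.1 kcal/mol with zero-point energy: the correction amounts to -0.6 kcal/mol. -1.8 kcal/mol is the median correction over 104 of the class's steps, and -3.2 kcal/mol to -0.8 kcal/mol holds four in five of them; the step told here lies over that range. On a further step of the class take 1.8 kcal/mol off the electronic barrier and keep a margin of 1.4 kcal/mol: that held in at least four of five counted steps. Here: 67.7 kcal/mol less 1.8 kcal/mol leaves 65.9 kcal/mol, against 67.1 kcal/mol computed: 1.2 kcal/mol apart, inside the margin; the margin is the longer of that range's two sides from the median, so a step beyond the end nearer the median can still lie inside it.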